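Look first at what sits on the reacting atoms in `C[C:6](=[O:9])/[CH:3]=[CH:7]/Cl.c1coc([CH:1]=[CH2:2])c1>>C[C:6]1=[CH:3][C@@H:7](Cl)[C@H:1](c2ccco2)[CH2:2][O:9]1`. On the left you have the chlorinated ketone: C6 carries a methyl group and the carbonyl oxygen O9, and its neighbour C3 is joined by a double bond to C7, which carries the chlorine. The other partner is a furan ring with a vinyl group: C1 sits directly on the ring, and C2 is the methylene end.

As drawn, from left to right, this step is a hetero-Diels-Alder reaction of a heterodiene with an alkene.

Which bonds must change? In the drawing, C7-C1 and O9-C2 form, so two new bonds close a ring. C3-C6 rises to a double bond, while C7-C3, C6-O9 and C1-C2 each drop to a single bond.

What would you say from the structures alone? Here is what a forecaster reasoned with no number in hand. The forecaster reasoned that electrons would flow from the vinyl group into the chloro-enone. It reasoned that C7 should be the most electrophilic site, helped by the chlorine. It thought that C1 could carry the developing charge with help from the furan ring. So, it argued, C7-C1 should develop first, and O9-C2 should lag behind it, though this argument probably has the polarity backwards: such help from the furan ring makes C2, not C1, the nucleophilic end. The forecaster assumed that a neutral pair could form no charged intermediate (a mistake, since some neutral pairs do form zwitterions), and it expected a single stage. It also expected a central transition state. The forecaster pictured a neutral, thermally driven reaction, and it guessed a barrier height from that.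

Now put these ideas to the calculation. Unless something else is named, barriers are counted from the complex of the two partners and given in electronic energy, in the gas phase, at B3LYP-D3(BJ)/def2-SVP. The transition state computed for this step is the exo one; the endo one lies lower in energy. By bond order is meant the Wiberg bond order in the IAO basis, by charge the IAO charge.

Keep your eye on two pairs of atoms, C7 with C1 and O9 with C2: the point at 1% of the stretch of the path in which the bonds change has an electronic energy at B3LYP-D3(BJ)/def2-SVP in the gas phase of 13.3 kcal/mol above the complex of the two partners, with 2.69 Å for C7-C1 (bond order 0.04), 2.41 Å for O9-C2 (0.06).

Where does the transition state lie? The transition state comes at 53% of the stretch of the path in which the bonds change. The blind forecast that the transition state would be central holds: judged by how far the bond changes have come at the transition state, 43% on average (under 40% early, over 60% late), the transition state is central; the per cent of the stretch says where it lies on the way, which is another measure.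

How high is the climb? The calculation gives a barrier that comes to 34.8 kcal/mol above the complex of the two partners, in electronic energy at ωB97M-V/def2-TZVP//B3LYP-D3(BJ)/def2-SVP in the gas phase. The energies along the path itself give a barrier that comes to 29.7 kcal/mol above the complex of the two partners, in electronic energy at B3LYP-D3(BJ)/def2-SVP in the gas phase. The blind forecast of 23.0 kcal/mol for the barrier in electronic energy above the complex of the two partners at B3LYP-D3(BJ)/def2-SVP in the gas phase proved 6.7 kcal/mol too low.

The blind forecast that the path would run in one stage holds: the path runs in one stage.

Where along the stretch does each new bond reach the middle of its change? C7-C1 reaches half of its change at 60% of the stretch of the path in which the bonds change, and O9-C2 reaches half of its change at 54% of that stretch. Turning to the sequence, the blind forecast that C7-C1 would change before O9-C2 along the path has the numbers leaning against it: they put O9-C2 ahead, though not by enough on every measure for a firm call.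

Look again at C7-C1 and O9-C2: the point at 73% of the stretch of the path in which the bonds change has an electronic energy at B3LYP-D3(BJ)/def2-SVP in the gas phase of 21.3 kcal/mol above the complex of the two partners, with 1.98 Å for C7-C1 (bond order 0.67), 1.71 Å for O9-C2 (0.75).

The path goes on beyond the point at 73% of that stretch: the energy there is still 39.7 kcal/mol above the minimum at the product end of the path. The step as a whole carries a reaction energy of -18.4 kcal/mol between the minima at the two ends of the path, in electronic energy at B3LYP-D3(BJ)/def2-SVP in the gas phase.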